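The bonds to make and break in `[CH4:8].C=C(C)[NH:1][C:2](N)=O>>C=C(C)[NH2:1].N[C:2](=O)[CH3:8]` are these: C8-C2 and N1-H8 form, C8-H8 and C2-N1 break. What changes in this step is this: a carbon-carbon bond forms, a hydrogen-nitrogen bond forms, a carbon-hydrogen bond breaks and a carbon-nitrogen bond breaks; the class of this step holds steps that start from two molecules, taken from a public data set and computed anew, that share one pattern of such changes with it. For the class it counts which bonds change and which of them share an atom, nothing else in the molecules; no member has more than 10 non-hydrogen atoms. One molecule is methane, `[CH4:8]`: C8 is its carbon, bearing H8 and three further hydrogens. The other, `C=C(C)[NH:1][C:2](N)=O`, is a urea. Its carbonyl carbon C2 bears the doubly bonded oxygen, an unlabelled amino group and N1. N1 carries one hydrogen and, beside C2, an alkenyl carbon. That alkenyl carbon bears a methyl group and is double-bonded to a terminal methylene. Neither molecule holds a ring or a formal charge as drawn. At the saddle point C8, H8, N1 and C2 form a ring of four atoms. The products are acetamide, `[CH3:8][C:2](N)=O`, in which C2 now bears C8 as a methyl group beside its oxygen and amino group, and the enamine `C=C(C)[NH2:1]`, in which N1 bears the former H8 and its original hydrogen as an amino group on the alkenyl carbon. Gas phase, electronic energies, barriers from the separated molecules; the geometries come from B3LYP-D3(BJ)/def2-SVP. This step's barrier is 87.4 kcal/mol at M06-2X/def2-TZVP and 86.7 kcal/mol at ωB97M-V/def2-TZVP: it moves by -0.7 kcal/mol. For that change the class's median is 0.0 kcal/mol over 130 steps computed alike; eight of ten lie between -0.9 kcal/mol and +0.5 kcal/mol; this step lies inside that span. The class's median move is small, 0.0 kcal/mol, so it is the allowance that counts; for a next step computed alike expect the barrier at ωB97M-V/def2-TZVP within 0.9 kcal/mol of its barrier at M06-2X/def2-TZVP plus the class's median: of the steps counted, eight of ten or more bear that out. Left as it stands, this step's 87.4 kcal/mol at M06-2X/def2-TZVP lies 0.7 kcal/mol from its barrier at ωB97M-V/def2-TZVP; the class's median added gives a sum of 87.4 kcal/mol, 0.7 kcal/mol away: within the allowance. This step is itself among the 130 steps counted.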